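Notes to self, reading `CC(C)(C)O[C:2](=[CH2:6])[CH2:1][O:4][S@:3](C)=O>>CC(C)(C)O[C:2]([CH2:6][S:3](C)(=O)=[O:4])=[CH2:1]`: a tert-butoxy group sits on C2, the middle carbon of the allyl unit, which also carries the terminal methylene C6 and the methylene C1. The step drawn here, read from left to right, is a [2,3] rearrangement of an allyl sulfinate to an allyl sulfone. On the reactant side C1 is bonded to O4 and O4 to S3, while S3 carries a methyl group and a second oxygen, doubly bonded, and has its configuration drawn. C1-O4 breaks. C6-S3 forms, which joins sulfur to the carbon that was the alkene terminus. C6-C2 drops to a single bond, C2-C1 rises to a double bond, and O4-S3 rises to a double bond. At the saddle point the reacting atoms form a ring of five atoms. New in the product: C1 is now the terminal methylene, and S3 bears two doubly bonded oxygens, with no configuration drawn. Gas phase, electronic energies, barriers from the reactant at its lowest located minimum; the geometries come from B3LYP-D3(BJ)/def2-SVP. This step's barrier is 42.4 kcal/mol at B3LYP-D3(BJ)/def2-SVP and 43.2 kcal/mol at ωB97M-V/def2-TZVP: it moves by +0.8 kcal/mol. In its class the 98 steps computed alike have a median move of +0.7 kcal/mol; eight of ten of those steps lie between -0.7 kcal/mol and +1.6 kcal/mol: this step lies inside that span. A median move of +0.7 kcal/mol is less than the scatter around it: the allowance counts for more than the median; the barrier at ωB97M-V/def2-TZVP of a next step computed alike is estimated by its barrier at B3LYP-D3(BJ)/def2-SVP with the class's median added, give or take 1.4 kcal/mol: it held in eight of ten or more of these steps. Two distances for this step: 0.8 kcal/mol between its barriers at B3LYP-D3(BJ)/def2-SVP and at ωB97M-V/def2-TZVP as they stand, 0.1 kcal/mol once the median is added (43.1 kcal/mol): the latter is within the allowance. The 98 steps counted include this step.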